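Student: How close can somebody come to this transition state who is shown only the two structures?

Start with what the forecaster could see, and what not. It had the reactant `C=CCOc1cccc(Br)c1` and the product `C=CC[C@H]1C=CC(Br)=CC1=O`, with the labelled atoms as in `Br[c:11]1c[c:7]([O:9][CH2:3][CH:6]=[CH2:12])[cH:1][cH:5][cH:8]1>>Br[C:11]1=C[C:7](=[O:9])[C@@H:1]([CH2:12][CH:6]=[CH2:3])[CH:5]=[CH:8]1`. It had the list of bonds that change, the level and the medium, and the questions to be answered. It saw no energy, no length and no bond order from the calculation.

The drawing itself says a good deal. The allyl group hangs on the ether oxygen O9 through C3, and its other end is the methylene carbon C12. O9 sits on ring carbon C7, whose neighbour in the ring is C1. In the product the allyl chain is attached to C1 through C12, its double bond has moved from C6-C12 to C3-C6, and O9 has become a carbonyl oxygen. So C1-C12 forms and O9-C3 breaks. The atoms C1, C7, O9, C3, C6 and C12 make up the six-membered ring of the transition state, which has the chair shape. The bromine stands on C11, opposite C1 in the ring.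

Now the forecaster's reasoning. The forecaster reasoned that the benzene ring would have to give up its delocalisation on the way to the dienone. It expected the step to cost energy for that reason, and it expected a barrier above that of a plain aliphatic allyl vinyl ether. The forecaster thought that the bromine would pull some electron density out of the ring, and that this should push the barrier up only slightly. The forecaster argued that the ring should already be distorted at the saddle point. It therefore expected a balanced geometry, with the carbon-oxygen bond stretched beyond a normal single bond and the new carbon-carbon contact somewhat longer still. Both partial bonds should stand about midway in its view, and the transition state would thus be central.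

Then the calculation, beginning with the geometry. For the new bond, the optimised saddle point has a C1-C12 distance of 2.20 Å at the transition state, on the way to a C1-C12 distance of 1.57 Å at the product end of the path. The blind forecast of 2.20 Å for C1-C12 at the transition state was exactly right, which counts as a hit. The ether bond starts from an O9-C3 distance of 1.42 Å at the reactant end of the path, and the saddle point shows an O9-C3 distance of 2.13 Å at the transition state. On this second length, the forecast of 1.98 Å for O9-C3 was 0.15 Å too short, which counts as a hit.

How far have the two bonds come? A word on the measure is needed here: the bond orders are of Wiberg's kind, in the IAO basis and the charges are IAO charges, at B3LYP-D3(BJ)/def2-SVP. The calculation finds a bond order of 0.37 for C1-C12 at the transition state and a bond order of 0.29 for O9-C3. In terms of progress, C1-C12 has covered 39% of the way to its product bond order, while O9-C3 has covered 70% of the way to its product bond order. The forecaster had put both bonds about midway, but O9-C3 has gone beyond that. O9-C3 is further along than C1-C12 at the transition state, and the path has a single stage. On average the two forming and breaking bonds stand at 54% of their change in bond order at the transition state. As to where the saddle point lies, the blind forecast that the transition state would be central holds: the saddle point is central.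

The oxygen can be followed through its charge as well: O9 carries a charge of -0.33 e on O9 at the reactant end of the path and a charge of -0.44 e on O9 at the transition state.

The energies remain. One convention covers them: what follows is electronic energy at ωB97M-V/def2-TZVP on geometries from B3LYP-D3(BJ)/def2-SVP in the gas phase wherever nothing else is named, with each barrier counted from the minimum at the reactant end of the path. Between reactant and dienone the computed result is a 10.7 kcal/mol reaction energy in electronic energy between the minima at the two ends of the path at ωB97M-V/def2-TZVP//B3LYP-D3(BJ)/def2-SVP in the gas phase. The climb to the saddle point comes out as a barrier of 40.0 kcal/mol in electronic energy above the minimum at the reactant end of the path at ωB97M-V/def2-TZVP//B3LYP-D3(BJ)/def2-SVP in the gas phase. The blind forecast of 33.0 kcal/mol for the barrier in electronic energy above the minimum at the reactant end of the path at ωB97M-V/def2-TZVP//B3LYP-D3(BJ)/def2-SVP in the gas phase was 7.0 kcal/mol too low.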